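Could you walk me through what has to change in `C[C:8]1=[CH:5][CH2:4][S:7](=O)(=O)[CH2:2][CH:10]=[C:6]1c1cc(F)cc(F)c1>>C/[C:8]([CH:5]=[CH2:4])=[C:6](\c1cc(F)cc(F)c1)[CH:10]=[CH2:2].O=[S:7]=O`, and where this step stands among others of its class?

C4-S7 and C2-S7 have to break, two bonds at one sulfur atom, and no bond has to form between atoms that stand apart in the reactant.

The step drawn here, read from left to right, is a cheletropic loss of sulfur dioxide from a 2,7-dihydrothiepine 1,1-dioxide to a hexa-1,3,5-triene whose middle double bond is cis along the chain.

In the triene that forms, the chain runs cis through the middle double bond, so the two other groups on that bond, one of them a methyl group, stand cis to each other; whether the bond is labelled E or Z depends only on the priority ranks of its groups.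

Take the reactant. It is a seven-membered ring of one sulfur atom and six carbon atoms. S7 has four bonded neighbours: two oxygen atoms and the ring carbons C2 and C4, each of which carries two hydrogen atoms. From C2 the ring runs through C10, C6, C8 and C5 back to C4, with its double bonds at C6-C10 and C5-C8. C10 and C5 carry one hydrogen atom each. C6 bears a phenyl ring with a fluorine atom at each of its two meta positions, and C8 bears a methyl group.

Now the product side, which holds two molecules. One is sulfur dioxide, where S7 has just two bonded neighbours, both of them oxygen. The other is an open chain of six carbon atoms, with C2 and C4 as its two methylene ends. Along that chain, C10-C2 rises to a double bond at one end and C4-C5 rises to a double bond at the other. C8-C6 rises to a double bond in the middle. C6-C10 drops to a single bond, and C5-C8 drops to a single bond.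

Electronic energies in the gas phase are used throughout; by reaction energy is meant the difference between the separate, relaxed molecules of the two sides; one set of geometries, optimised at B3LYP-D3(BJ)/def2-SVP, serves both levels.

At B3LYP/def2-SVP this step's reaction energy is 7.6 kcal/mol; at B3LYP-D3(BJ)/def2-SVP it is 16.1 kcal/mol, a shift of +8.5 kcal/mol.

In this class, with 137 steps counted, the shift has its median at +8.9 kcal/mol; +8.4 kcal/mol to +9.9 kcal/mol holds eight of ten; among those counted, this step lies inside that span.

For a further step of this class, its reaction energy at B3LYP/def2-SVP plus 8.9 kcal/mol stands for the one at B3LYP-D3(BJ)/def2-SVP, usually to within 1.0 kcal/mol (how far the span above reaches from its median); it is the shift's spread that the margin measures: how near either level comes to the true value is another matter.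

This step by the rule: 7.6 kcal/mol plus 8.9 kcal/mol comes to 16.5 kcal/mol, against 16.1 kcal/mol at B3LYP-D3(BJ)/def2-SVP; 0.4 kcal/mol apart, inside the margin.

How often such an estimate holds was counted on some computed cases of the class; for further cases it may hold less often.

On the same geometries the more reliable ωB97M-V/def2-TZVP gives this step a reaction energy of +23.6 kcal/mol.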